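Notes to self on what "the barrier" means for this cycloaddition. Start with the drawings. In `C=C[C:6](C(=O)OC)=[N+:4]=[N-:5]` the carbon C6 carries a vinyl group and a methyl ester group and is joined to N4, with N5 at the end of the chain. In `N#C[C:9](C#N)=[CH2:8]` both cyano groups sit on C9, and C8 is a plain methylene end. In the step, C6-C8 forms and N5-C9 forms. The product `C=C[C@]1(C(=O)OC)CC(C#N)(C#N)N=N1` contains a ring of five atoms that holds the nitrogen-nitrogen double bond. The reacting atoms at the transition state form a ring of five atoms as well, and the ester carbonyl group there is s-trans to the reacting C6-N4 double bond.

The forecaster reasoned that the ester and vinyl groups would spread out the negative character of the diazo carbon and weaken it as a nucleophile. It reasoned that the two cyano groups would make the alkene a strong acceptor, and that this should outweigh the weakened dipole. For the reaction energy the forecaster expected a clear release from trading pi bonds for sigma bonds. It thought that some of the release would be given back when the ester and vinyl groups lose conjugation with the former diazo carbon.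

Convention for everything below: the level is ωB97M-V/def2-TZVP//B3LYP-D3(BJ)/def2-SVP in the gas phase and the energies are given in electronic energy, unless something else is named; a barrier is counted from the separated molecules. The saddle point then stands as an 11.7 kcal/mol barrier in electronic energy above the separated molecules at ωB97M-V/def2-TZVP//B3LYP-D3(BJ)/def2-SVP in the gas phase. On the height of the climb, the blind forecast of 11.0 kcal/mol for the barrier in electronic energy above the separated molecules at ωB97M-V/def2-TZVP//B3LYP-D3(BJ)/def2-SVP in the gas phase was 0.7 kcal/mol too low, which counts as a hit. The blind forecast of -34.0 kcal/mol for the reaction energy in electronic energy between the separate, relaxed molecules of the two sides at ωB97M-V/def2-TZVP//B3LYP-D3(BJ)/def2-SVP in the gas phase was 15.3 kcal/mol too low.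

Now the kinds of energy, one at a time. For the zero-point step, going from electronic energy to electronic energy with zero-point energy at B3LYP-D3(BJ)/def2-SVP in the gas phase moves the barrier, counted from the separated molecules, by 0.9 kcal/mol, which counts as about the same. For the thermal step, going from electronic energy to enthalpy at B3LYP-D3(BJ)/def2-SVP in the gas phase moves the barrier, counted from the separated molecules, by 0.5 kcal/mol, which counts as about the same. The free energy of activation is the difference in free energy between the transition state and the chosen starting point, with thermal and entropic terms included. With the harmonic treatment, going from electronic energy to free energy (harmonic, 1 atm) at B3LYP-D3(BJ)/def2-SVP in the gas phase raises the barrier, counted from the separated molecules, by 13.3 kcal/mol. With the low modes handled after Grimme the calculation finds a 26.0 kcal/mol barrier in free energy (low modes after Grimme, 1 atm) above the separated molecules at ωB97M-V/def2-TZVP//B3LYP-D3(BJ)/def2-SVP in the gas phase. Changing the standard state yields a 24.2 kcal/mol barrier in free energy (low modes after Grimme, 1 M) above the separated molecules at ωB97M-V/def2-TZVP//B3LYP-D3(BJ)/def2-SVP in the gas phase.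

Last, the starting point of the count. The two partners can form a complex, and the same saddle point is then a 17.4 kcal/mol barrier in electronic energy above the complex of the two partners at ωB97M-V/def2-TZVP//B3LYP-D3(BJ)/def2-SVP in the gas phase. For the free energy from that zero I note a 19.4 kcal/mol barrier in free energy (low modes after Grimme, 1 atm) above the complex of the two partners at ωB97M-V/def2-TZVP//B3LYP-D3(BJ)/def2-SVP in the gas phase.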